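The bonds to be made in `N[O:4][CH3:2].C/[CH:8]=[CH:3]\O>>C[C@@H:8]([O:4]N)[C@H:3](O)[CH3:2]` are C2-C3 and O4-C8, and the bond to be broken is C2-O4. This step is classed by the bonds that change in it: a carbon-carbon bond forms, a carbon-oxygen bond forms, a carbon-oxygen bond breaks and a carbon-carbon double bond becomes a single bond; the other members are steps that start from two molecules, taken from a public data set and computed anew, that share this pattern. The sorting looks at the changing bonds and at which of them share an atom, at nothing beyond in the molecules; the members hold up to 10 non-hydrogen atoms.

One molecule is methoxyamine, `[CH3:2][O:4]N`: the methyl carbon C2 is bonded to O4, and O4 carries an amino group as its other substituent. The other molecule is the enol `C/[CH:8]=[CH:3]\O`, in which the double bond C3-C8 joins two carbons that each bear one hydrogen. C3 carries the hydroxyl group and C8 carries a methyl group, and these two groups stand cis across the double bond as drawn. C2-O4 breaks. C2 is bonded to C3, the enol carbon with the hydroxyl group, by the new bond C2-C3. O4 is bonded to C8, the enol carbon with the methyl group, by the new bond O4-C8. C3-C8 drops to a single bond. At the saddle point C2, C3, C8 and O4 form a ring of four atoms. The product `[CH3:2][C@@H:3](O)[C@@H:8](C)[O:4]N` has a saturated chain of four carbons. In it C3 bears the hydroxyl group, a hydrogen and the new methyl group C2, and C8 bears the aminooxy group through O4, a hydrogen and its methyl group; both are stereocentres as drawn.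

In this class two molecules meet at the saddle point; level, geometries and harmonic frequencies: B3LYP-D3(BJ)/def2-SVP; ideal gases, 298.15 K, 1 atm each; barriers count from the separated molecules. The Gibbs free energy of activation is the electronic barrier plus the changes in zero-point energy and thermal enthalpy, plus the entropy term, which is minus the temperature times the change in entropy. In free energy the barrier of this step reads 80.9 kcal/mol, in electronic energy 69.9 kcal/mol: they differ by the correction, +11.0 kcal/mol. By itself the entropy term is +12.7 kcal/mol: two molecules that moved freely are one unit at the saddle point, and that motion is now vibration. In the 170 steps counted for this class the median correction is +12.6 kcal/mol, four in five from +9.8 kcal/mol to +14.2 kcal/mol; this step's correction lies inside that range. To estimate a further step of this class, add 12.6 kcal/mol to its electronic barrier and expect to be within 2.8 kcal/mol, as for at least four in five counted steps. Here: 69.9 kcal/mol plus 12.6 kcal/mol makes 82.5 kcal/mol, against 80.9 kcal/mol computed: 1.6 kcal/mol apart, inside the margin. This step's electronic barrier is better taken from ωB97M-V/def2-TZVP, which on the same geometries gives 79.8 kcal/mol.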